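`C[C@H](c1ccoc1)[CH:6]=[O+:8][BH-:5](C)C`

The bond to be made is H5-C6 and the bond to be broken is B5-H5, in the reaction `C[C@H](c1ccoc1)[CH:6]=[O+:8][BH-:5](C)C>>C[C@H](c1ccoc1)[CH2:6][O:8][B:5](C)C`. The step drawn here, read from left to right, is a hydride shift from boron to carbon in the Lewis adduct of a borane and a carbonyl compound. The reactant `C[BH-:5](C)[O+:8]=[CH:6][C@H](C)c1ccoc1` is a single molecule, an aldehyde bound through its oxygen O8 to a dimethylborane unit. Boron B5 carries two methyl groups, the hydrogen H5 and O8, four neighbours in all, and bears a formal negative charge. O8 bears the formal positive charge and is double-bonded to C6. C6 has three neighbours: O8, one hydrogen and a stereocentre that holds a methyl group, a hydrogen and a furan ring. That ring has five members, one of them oxygen, and is attached through a carbon with no bond to that oxygen. The product `C[B:5](C)[O:8][CH2:6][C@H](C)c1ccoc1` is a neutral molecule with no formal charges, and it contains the same atoms as the reactant, of which it is an isomer. H5-C6 is the new bond, and C6 is now a methylene carbon with four neighbours, the former H5 among them. C6-O8 drops to a single bond, and O8 has two single bonds, one to C6 and one to B5. B5-H5 is lost, and B5 has three neighbours: the two methyl groups and O8. By reaction energy is meant the difference between the reactant and the product, each at its lowest located minimum; electronic energies in the gas phase are used throughout; the geometries come from B3LYP-D3(BJ)/def2-SVP and stay the same at both levels. From M06-2X/def2-TZVP to ωB97M-V/def2-TZVP this step's reaction energy goes from -49.2 kcal/mol to -47.0 kcal/mol; the shift is +2.2 kcal/mol. Among the 253 steps counted for this class, the shift has a median of +2.2 kcal/mol, eight of ten from +1.8 kcal/mol to +2.6 kcal/mol; this step is among those counted and lies inside that span. On a further step of the class, the reaction energy at ωB97M-V/def2-TZVP is estimated as the one at M06-2X/def2-TZVP plus 2.2 kcal/mol, usually to within 0.4 kcal/mol (how far that span reaches from its median); it is the shift's spread that the margin measures: how near either level comes to the true value is another matter. On this step -49.2 kcal/mol plus 2.2 kcal/mol gives -47.0 kcal/mol, which is the value computed at ωB97M-V/def2-TZVP to the tenth.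

How often such an estimate holds was counted on some computed cases of the class; for further cases it may hold less often.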